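The single change between the two reactions lies in the aldehyde. The fluoro member brings `c1ccc(-c2ccco2)cc1` to `FC[CH:1]=[O:8]`, and the difluoromethyl member brings the same phenylfuran to `FC(F)C[CH:1]=[O:8]`. The group that differs stands on C1, the carbonyl carbon, an atom that takes on a new bond. In the fluoro member the carbon attached to C1 carries one fluorine. In the difluoromethyl member that carbon is a methylene with no fluorine on it, and the two fluorines sit on the next carbon out.

The fluoro reaction as drawn is `c1ccc(-[c:5]2o[cH:6][cH:9][cH:7]2)cc1.FC[CH:1]=[O:8]>>FC[C@H:1]1[C@:5]2(c3ccccc3)O[C@@H:6]([CH:9]=[CH:7]2)[O:8]1`, and the difluoromethyl reaction has the same labels. C5 is the ring carbon that bears the phenyl group, and C6 is the other carbon beside the ring oxygen. Two bonds form, C5-C1 and C6-O8. In the furan ring, C5-C7 and C9-C6 drop to single bonds and C7-C9 rises to a double bond, while C1-O8 drops to a single bond.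

How high is the barrier in each member, and what does moving the fluorine outward and adding a second one do to it? Unless the sentence names something else, read every energy as electronic energy at ωB97M-V/def2-TZVP on geometries from B3LYP-D3(BJ)/def2-SVP in the gas phase and every barrier as measured from the separated molecules. In the calculation, from the fluoro member to the difluoromethyl member the barrier in electronic energy above the separated molecules at ωB97M-V/def2-TZVP//B3LYP-D3(BJ)/def2-SVP in the gas phase goes up by 1.3 kcal/mol, from 22.3 kcal/mol to 23.6 kcal/mol.

Both transition states are endo, and in each the reacting atoms form a ring of six atoms. What then of C5-C1, the bond that starts at the atom carrying the changed group? And what of C6-O8, the bond that starts at the carbonyl oxygen of that same aldehyde? How far has each come, and what charge sits on the four atoms that join? Charges are IAO charges and bond orders are Wiberg bond orders in the IAO basis, at B3LYP-D3(BJ)/def2-SVP. Setting the two optimised structures side by side, the two members are about the same in the share of its change in bond order that C5-C1 has made, the share of its change in bond order that C6-O8 has made, the charge on C5, the charge on C6, the charge on C1 and the charge on O8, all at the transition state. As for the place of the saddle point on the path, the transition state is central in both members.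

Where does the step end in each member? For the two bridged products, the reaction energy in electronic energy between the separate, relaxed molecules of the two sides at ωB97M-V/def2-TZVP//B3LYP-D3(BJ)/def2-SVP in the gas phase for the fluoro member, 1.8 kcal/mol, and that for the difluoromethyl member, 2.6 kcal/mol, are about the same. The pair can also be read on the energies of the geometry optimisations themselves: the barrier in electronic energy above the separated molecules at B3LYP-D3(BJ)/def2-SVP in the gas phase for the fluoro member, 21.3 kcal/mol, and that for the difluoromethyl member, 22.2 kcal/mol, are about the same.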